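Look at the groups on the reacting atoms in `C[C:2]1(C)[O:3][CH:9]=[C:6]1C1CCC1>>C[C:2](C)=[C:6](C1CCC1)[CH:9]=[O:3]`. C2 carries two methyl groups and is bonded to O3. C6 carries a cyclobutyl group, and C9 carries a single hydrogen. The reactant has a four-membered ring of three carbons and one oxygen, and the product has no such ring.

What has to change? One bond breaks, O3-C2. Then C9-C6 drops to a single bond, while O3-C9 rises to a double bond and C6-C2 rises to a double bond. The step drawn here, read from left to right, is a four-electron ring opening of a 2H-oxete.

That leaves you with open questions. How far does O3-C2 stretch on the way to the transition state? Do the other bonds keep pace with it? Which end of the breaking bond takes up charge? How high is the climb, and where does the step end?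

Take the length. The optimised structures show O3-C2 measuring 1.49 Å at the reactant end of the path, then O3-C2 measuring 2.07 Å at the transition state. How far has the bonding changed by then? The bond orders are of Wiberg's kind, in the IAO basis and the charges are IAO charges, at B3LYP-D3(BJ)/def2-SVP. Here the transition state carries a bond order of 0.43 for O3-C2 at the transition state, and O3-C2 has covered 56% of the way to its product bond order. What about the other bonds? Alongside it you read a bond order of 1.38 for O3-C9, a bond order of 1.17 for C6-C2 and a bond order of 1.49 for C9-C6.

Now turn to the two ends of the breaking bond. You start with a charge of -0.39 e on O3 at the reactant end of the path and a charge of 0.26 e on C2. Beside these stand a charge of -0.47 e on O3 at the transition state and a charge of 0.27 e on C2.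

Where between reactant and product does this structure lie? The transition state is central, and the path runs in one stage.

Now for the energy. What follows is electronic energy with zero-point energy at ωB97X-D/def2-SVP on geometries from B3LYP-D3(BJ)/def2-SVP in the gas phase wherever nothing else is named, with each barrier counted from the reactant at its lowest located minimum. For the ring opening, the calculation gives a 29.8 kcal/mol barrier in electronic energy with zero-point energy above the reactant at its lowest located minimum at ωB97X-D/def2-SVP//B3LYP-D3(BJ)/def2-SVP in the gas phase. And where does the step end? It closes with a reaction energy of -17.2 kcal/mol in electronic energy with zero-point energy between the separate, relaxed molecules of the two sides at ωB97X-D/def2-SVP//B3LYP-D3(BJ)/def2-SVP in the gas phase.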